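How high is the barrier for this ring to get out of its chair? Start with the drawing: `c1c(-c2nc(N)nc(n2)-c2c[c:2]([cH:7]cc2)[N:8]2[CH2:4][CH2:6][CH:9]([CH2:3][CH2:5]2)[O:1]C)c(O)ccc1`. The moving part is the ring C3-C5-N8-C4-C6-C9. What happens here is a piperidine ring passing out of its chair. N8 is bonded to C2 of a benzene ring, and that ring carries a triazine bearing an amine and a hydroxyphenyl group. A neural network potential named OrbMol v2 yielded the coordinates and energies. C9 holds a methoxy group through O1. In the chair, O1 on C9 is axial. The path starts from this chair, which need not be the lower one. A chair lies at the start and a twist-boat at the end.

The forecaster started from a plain saturated ring, with nothing fused or bulky holding it, and pictured a crest of eclipsed bonds on the way to a flexible twist-boat well above the chair. It then looked for what set this ring apart from the all-carbon case and judged that both numbers would come out a little lower. N8 sat on an aromatic ring, and the forecaster reasoned that its lone pair, shared with that ring, already flattened the nitrogen, handing the crest part of the distortion it needed. The start with O1 axial on C9 struck it as the less favoured chair, with mild gauche contacts, though oxygen was small and the penalty looked minor. The twist-boat seemed to offer O1 a roomier site, which would release that strain and trim the gap between end and start. The triazine, phenol and amine it set aside as distant spectators, and the ortho hydrogen on C7 seemed to brush the hydrogens on C4 and C5 only weakly. It settled on a barrier a little under the ordinary ring's and a twist-boat moderately above the start.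

Now the calculation. The potential aims to copy ωB97M-V with def2-TZVPD. Here is what came out of it. Energies are gas-phase electronic energy, counted from the starting form. The path needs a climb of 10.3 kcal/mol to the saddle point. The path started from a single starting conformer. The end lies 4.5 kcal/mol above the start. From the twist-boat, the path takes 5.8 kcal/mol for the reverse step. The sum of the three bond angles at N8 moves from about 345° through 349° at the top to about 355°. The ring's puckering amplitude is 0.57 Å in the chair, 0.57 Å at the top and 0.77 Å in the twist-boat. The tilt about N8-C2, counted from flat, measures about 0° at the top. The guess for the barrier, 9.3 kcal/mol, turned out 1.0 kcal/mol too low. On the end minus the start the forecaster named 4.2 kcal/mol, which is 0.3 kcal/mol too low. Other ways out of this chair, and the other chair, were not computed.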